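`[BH3-:1][NH3+:7].COc1cccc([C:8](C(F)(F)F)=[O:5])c1>>[BH2:1][NH2:7].COc1cccc([C@@H:8](C(F)(F)F)[OH:5])c1`

`[BH3-:1][NH3+:7].FC(F)(F)[C:8](C1CCCC1)=[O:5]>>[BH2:1][NH2:7].FC(F)(F)[C@@H:8](C1CCCC1)[OH:5]`

The pair shown is made of two reactions of a single class: from left to right as drawn, a transfer of two hydrogens from an amine borane to a carbonyl group each time.

Same in both: the left-hand side holds the amine borane `[BH3-:1][NH3+:7]`, with a formal minus on B1 and a formal plus on N7, and the right-hand side holds the neutral molecule `[BH2:1][NH2:7]`, with those two charges gone. Each left-hand side also holds a trifluoromethyl ketone, with C8 double-bonded to O5: `COc1cccc([C:8](=[O:5])C(F)(F)F)c1` in the 3-methoxyphenyl member, `[O:5]=[C:8](C1CCCC1)C(F)(F)F` in the cyclopentyl member. Each right-hand side holds a secondary alcohol, with the former H1 on C8 and the former H7 on O5: `COc1cccc([C@H](O)C(F)(F)F)c1` in the 3-methoxyphenyl member, `O[C@H](C1CCCC1)C(F)(F)F` in the cyclopentyl member.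

Bond bookkeeping, identical for both members: H7-O5 and H1-C8 are new on the right-hand side. H7-N7 and B1-H1 are gone. C8-O5 drops to a single bond.

Changed group: the one on C8. In the 3-methoxyphenyl member it is a six-membered ring bonded to C8 through one ring carbon, with the methoxy group further off, on a ring carbon one atom removed from that attachment carbon. In the cyclopentyl member it is a saturated five-membered ring, also bonded to C8 through one ring carbon. On the left-hand side and on the right-hand side of each reaction, this group stands directly on C8, an atom whose bonds change, and next to O5.

The structures of reactants and products were optimised once, in the gas phase, and both media use them; reaction energies are ranked with their signs, the more negative being the lower, and not ranked at 1.0 kcal/mol or less apart; a reaction energy is, for both members, the difference between the separate, relaxed molecules of the two sides, left-hand side subtracted from right-hand side; neither the kind of energy nor the level changes: each number is an electronic reaction energy at B3LYP-D3(BJ)/def2-SVP.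

In the gas phase the 3-methoxyphenyl member shows a reaction energy of -23.2 kcal/mol, the cyclopentyl member one of -26.5 kcal/mol; the two differ by 3.3 kcal/mol, with the cyclopentyl member the lower.

The reaction energies in a conductor-like polarizable continuum model of toluene are -18.1 kcal/mol (the 3-methoxyphenyl member) and -20.9 kcal/mol (the cyclopentyl member); the cyclopentyl member's reaction energy is the lower of the two, by 2.8 kcal/mol.

The cyclopentyl member's reaction energy less the 3-methoxyphenyl member's equals the energy of an exchange on paper, in which the cyclopentyl member's reaction runs forwards and the 3-methoxyphenyl member's backwards.

From the gas phase to the conductor-like model of toluene, +5.1 kcal/mol is the shift of the 3-methoxyphenyl member's reaction energy and +5.6 kcal/mol that of the cyclopentyl member's; with its sign, the difference is -3.3 kcal/mol before and -2.8 kcal/mol after the change, 0.5 kcal/mol apart.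

For 271 pairs from 249 reactions of the class, 0.4 kcal/mol is the median size of a difference's change, 5.8 kcal/mol that of a reaction energy's shift; in eight pairs out of ten the change is 0.7 kcal/mol or less; a lower member is named in the gas phase in 198 pairs; in the conductor-like model of toluene that member stays lower in 190, gives way in none, and the call is too close in 8; that count includes this pair.

If a further pair from the class is to be judged, the difference in the conductor-like model of toluene can be put equal to the one in the gas phase, a rule that is off by 0.7 kcal/mol or less eight times out of ten; in 190 of the 198 ranked pairs the lower member stays the same; one reaction energy alone shifts by 5.8 kcal/mol in the median, at least double the 0.4 kcal/mol of a difference; what is measured is the change of medium, not the error of the continuum model.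

Carried over unchanged, this pair's difference would be off by 0.5 kcal/mol, within the 0.7 kcal/mol allowed; the cyclopentyl member stays the lower member, in the gas phase and in the conductor-like model of toluene.

How often such an estimate holds was counted on some computed cases of the class; for further cases it may hold less often.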